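I start at the reactant end of the path, where every bond is still as drawn, and the reaction to read is this one: `C[CH:4]=[N+:7]=[N-:9].C[C:2](C)=[CH:3]C1CC1>>C[C@@H:4]1[N:7]=[N:9][C:2](C)(C)[C@H:3]1C1CC1`. On the left stands the diazo compound `C[CH:4]=[N+:7]=[N-:9]`. Its carbon C4 carries a methyl group and one hydrogen and is double-bonded to N7, which bears the formal plus charge; N7 is double-bonded in turn to the end nitrogen N9, which bears the formal minus charge. Next to it stands the alkene `C[C:2](C)=[CH:3]C1CC1`. Here C2 carries two methyl groups, and C3 carries one hydrogen and a three-membered carbon ring. As drawn, from left to right, this step is a 1,3-dipolar cycloaddition of a diazo compound to an alkene.

Put the two sides next to each other and the drawing tells me what has to happen. C4-C3 forms and N9-C2 forms: two new bonds join the partners. C3-C2 drops to a single bond, and C4-N7 drops to a single bond. N7-N9 is drawn double on both sides. The new ring holds five atoms, C4, N7, N9, C2 and C3, and it keeps the methyl group on C4, the two methyl groups on C2 and the three-membered ring on C3.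

The height of the climb and the place of the transition state are what a drawing leaves open, and for those I turn to the calculation. In what follows, energies are given in electronic energy at B3LYP-D3(BJ)/def2-SVP in the gas phase and a barrier is counted from the complex of the two partners, unless something else is named. Likewise, the bond orders are of Wiberg's kind, in the IAO basis. The path has a single stage.

The atoms to watch are C4 and C3, and N9 and C2, the pairs that the new bonds join. 1% of the way along the stretch of the path in which the bonds change, the electronic energy at B3LYP-D3(BJ)/def2-SVP in the gas phase lies 9.8 kcal/mol above the complex of the two partners; C4-C3 measures 2.64 Å (bond order 0.06), N9-C2 measures 2.62 Å (0.05).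

Where does the transition state lie on this stretch? 35% of the stretch of the path in which the bonds change lies before the transition state. How far have the two forming bonds come at the transition state? At the transition state the two forming bonds stand, on average, at 31% of their change in bond order; under 40% counts as early and over 60% as late, so it is early; the per cent of the stretch measures something else, the place on the way. And how high is the transition state? The calculation gives a barrier of 18.5 kcal/mol at B3LYP-D3(BJ)/def2-SVP in the gas phase, in electronic energy, above the complex of the two partners. Right beside it stands a barrier of 20.5 kcal/mol at ωB97M-V/def2-TZVP//B3LYP-D3(BJ)/def2-SVP in the gas phase, in electronic energy, above the complex of the two partners.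

For the bonds themselves, C4, C3, N9 and C2 are again the atoms to read. 35% of the way along the stretch of the path in which the bonds change, the electronic energy at B3LYP-D3(BJ)/def2-SVP in the gas phase lies 18.5 kcal/mol above the complex of the two partners; C4-C3 measures 2.26 Å (bond order 0.33), N9-C2 measures 2.30 Å (0.27). The point at 35% of that stretch is not the path's end: its energy stands 48.5 kcal/mol above the minimum at the product end of the path. The step comes out with a reaction energy of -30.0 kcal/mol at B3LYP-D3(BJ)/def2-SVP in the gas phase, in electronic energy, between the minima at the two ends of the path. With the geometries unchanged, a better level, ωB97M-V/def2-TZVP, gives this step a reaction energy of -38.8 kcal/mol.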